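`C/[N+:8]([CH2-:2])=[CH:6]/C#N.C[CH:5]=[CH2:4]`

Student: When this ylide meets propene, what happens to the bonds on the way to the ring, and how high is the climb?

Tutor: Begin with the bonds. C6-C5 forms and C2-C4 forms; these are the two new bonds. Beside them, C5-C4 and C6-N8 each drop to a single bond, as the drawings of propene, of the ylide and of the ring show. Here is the whole change with its labels: `C/[N+:8]([CH2-:2])=[CH:6]/C#N.C[CH:5]=[CH2:4]>>C[N:8]1[CH2:2][CH2:4][C@H:5](C)[C@H:6]1C#N`.

Now read the two partners. The first, `C/[N+:8]([CH2-:2])=[CH:6]/C#N`, has a positively charged nitrogen, N8, which carries a methyl group. On one side of N8 stands the methylene carbon C2 with a formal negative charge. On the other side stands C6, drawn with a double bond to N8 and bearing the cyano group. The second partner is propene, `C[CH:5]=[CH2:4]`. Its unsubstituted end is C4, and C5 carries the methyl group. In the product `C[N:8]1[CH2:2][CH2:4][C@H:5](C)[C@H:6]1C#N` the atoms N8, C2, C4, C5 and C6 make up a five-membered ring, so the methyl-bearing C5 ends up next to the cyano-bearing C6. The transition state that was located has the endo shape.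

That leaves several questions open. How do the two new bonds change along the path, in one go or in separate stages? Where on the path does the transition state lie? How high is the barrier?

Two conventions are needed for the answers. For the bonds, by bond order is meant the Wiberg bond order in the IAO basis, by charge the IAO charge. For the energies, unless something else is named, an energy here is an electronic energy at B3LYP-D3(BJ)/def2-SVP in the gas phase, and a barrier is counted from the complex of the two partners.

Follow the path from the reactant end and keep your eye on the two gaps between the partners, the one from C6 to C5 and the one from C2 to C4. On the climb, 24% into the stretch of the path in which the bonds change, the electronic energy at B3LYP-D3(BJ)/def2-SVP in the gas phase stands at 5.9 kcal/mol above the complex of the two partners; C6-C5 is 2.62 Å long (bond order 0.15), C2-C4 is 2.43 Å long (0.21).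

Next, where is the top? In the calculation the transition state lies at 34% of the stretch of the path in which the bonds change, and judged by how far the bond changes have come, the transition state is early. For its height, the path's own level gives a barrier in electronic energy above the complex of the two partners at B3LYP-D3(BJ)/def2-SVP in the gas phase that comes to 6.9 kcal/mol. A single-point energy on the same geometries yields a barrier in electronic energy above the complex of the two partners at ωB97M-V/def2-TZVP//B3LYP-D3(BJ)/def2-SVP in the gas phase that comes to 8.8 kcal/mol.

As to how the bond changes are spread over the path, along the path the bonds change in one stage. Each new bond also has its own midpoint: C6-C5 is half changed at 55% of the stretch of the path in which the bonds change, and C2-C4 is half changed at 46% of that stretch.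

Finally, go to the product end of the path and look at the same two distances again, now as bonds of the ring, along with the energy there. Close to the end, 96% into the stretch of the path in which the bonds change, the electronic energy at B3LYP-D3(BJ)/def2-SVP in the gas phase stands at 38.1 kcal/mol below the complex of the two partners; C6-C5 is 1.77 Å long (bond order 0.86), C2-C4 is 1.59 Å long (0.97).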